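The reactant end of the path holds one molecule, `C[CH:4](C)[C:3](=[O:5])[N-:1][N+:2](C)(C)C`, which is neutral overall and has two formal charges on neighbouring nitrogens. N1 bears the negative charge and N2 the positive one. N2 carries three methyl groups and is joined to N1 by a single bond. N1 is also bonded to the acyl carbon C3, and C3 holds O5 by a double bond. The third neighbour of C3 is C4, a carbon with two methyl groups and one hydrogen.

The step as drawn runs `C[CH:4](C)[C:3](=[O:5])[N-:1][N+:2](C)(C)C>>C[CH:4](C)[N:1]=[C:3]=[O:5].C[N:2](C)C`. As drawn, from left to right, this step is a Curtius-type rearrangement of an N-acyl aminimide, the carbon group passing from the acyl carbon to nitrogen as the tertiary amine leaves.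

Reading the two sides against each other gives the bond changes. C4-C3 breaks, N1-N2 breaks and C4-N1 forms, so C4 moves from carbon to nitrogen. C3-N1 rises to a double bond in the same step. The right side holds two neutral molecules. One is `C[CH:4](C)[N:1]=[C:3]=[O:5]`, in which N1 stands between C4 and C3, and C3 is linked by double bonds to N1 and O5. The other is `C[N:2](C)C`, which holds N2 and its three methyl groups. The formal charges on N1 and N2 are gone from the right side, and C3 ends with two neighbours, N1 and O5.

Along the path the bonds change in one stage. The account of the path uses one convention: energies are given in electronic energy at B3LYP-D3(BJ)/def2-SVP in the gas phase, unless something else is named, and a barrier is counted from the minimum at the reactant end of the path. Bond orders are Wiberg bond orders in the IAO basis and charges are IAO charges. Three matters remain open: the place of the transition state, the height of the path and the spacing of the three bond changes.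

Where does the transition state lie? The transition state lies at 45% of the stretch of the path in which the bonds change. The atoms to look at there are N1, with its bonds to N2 and C4, and C3, with its bond to C4. 45% into the stretch of the path in which the bonds change, the electronic energy at B3LYP-D3(BJ)/def2-SVP in the gas phase stands at 30.6 kcal/mol above the minimum at the reactant end of the path; C4-N1 is 2.07 Å long (bond order 0.30), C4-C3 is 1.81 Å long (0.48), N1-N2 is 2.23 Å long (0.23).

For the climb to this point the calculation finds a barrier in electronic energy above the minimum at the reactant end of the path at B3LYP-D3(BJ)/def2-SVP in the gas phase that comes to 30.6 kcal/mol. Beside it stands a barrier in electronic energy above the minimum at the reactant end of the path at ωB97M-V/def2-TZVP//B3LYP-D3(BJ)/def2-SVP in the gas phase that comes to 35.3 kcal/mol.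

How does N1-N2 stand against the other two bonds at the transition state? N1-N2 is further along than C4-N1 at the transition state, and at the transition state, C4-C3 is less advanced than N1-N2. How far have the bond changes come overall at the transition state? Judged by how far the bond changes have come at the transition state, 52% on average (under 40% early, over 60% late), the transition state is central; the per cent of the stretch says where it lies on the way, which is another measure.

The three bonds meet at N1 and C4, and their spacing along the path is the next matter. Do they change together or one after the other? Along the path C4-N1 lags behind N1-N2, and along the path N1-N2 changes before C4-C3. Bond by bond, N1-N2 is half changed at 30% of the stretch of the path in which the bonds change, C4-C3 is half changed at 45% of that stretch, and C4-N1 is half changed at 60% of that stretch.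

N1 is the atom to follow once more, with N2 and C4 on either side of it, and C4-C3 is the third bond to read. 99% into the stretch of the path in which the bonds change, the electronic energy at B3LYP-D3(BJ)/def2-SVP in the gas phase stands at 6.6 kcal/mol below the minimum at the reactant end of the path; C4-N1 is 1.54 Å long (bond order 0.86), C4-C3 is 2.14 Å long (0.06), N1-N2 is 2.80 Å long (0.01).

The point at 99% of that stretch is not the path's end: its energy stands 21.2 kcal/mol above the minimum at the product end of the path. For the whole step the calculation gives a reaction energy in electronic energy between the minima at the two ends of the path at B3LYP-D3(BJ)/def2-SVP in the gas phase that comes to -27.8 kcal/mol.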